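I start with the drawing: `O=[C:5]1[CH:4]=[C:7](c2ccccc2)[C@H:6]1c1cccnc1>>O=[C:5]=[CH:4]/[C:7](c1ccccc1)=[CH:6]/c1cccnc1`. C5 is the carbonyl carbon, and it sits in the ring. C6 is bonded to C5 and carries the pyridyl group and one hydrogen. C7 is bonded to C6 and carries the phenyl group. C4 carries one hydrogen and joins C5 to C7. That makes a ring of four carbons. On the right side, the phenyl group stays on C7 and the pyridyl group stays on C6.

I fix the changes now. C5-C6 breaks, and that is the one bond drawn as lost. C4-C7 drops to a single bond. C5-C4 rises to a double bond. C7-C6 rises to a double bond. C5 keeps its double bond to oxygen.

The step drawn here, read from left to right, is an electrocyclic ring opening of a cyclobutenone to a vinylketene.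

What would one expect from these structures alone? The forecaster reasoned that a sigma bond would be traded for pi bonding in one concerted reorganisation. It expected a single transition state and no intermediate, so the path should run in one stage. The forecaster thought that the phenyl and pyridyl groups should ease the opening. The forecaster argued that a four-membered carbon ring would still resist opening. Those two effects should set the barrier. The forecaster reasoned that the step should be close to thermoneutral, so the transition state should be central.

Now I turn to the calculation, and I settle the terms. Energies are given in electronic energy at B3LYP-D3(BJ)/def2-SVP in the gas phase, unless something else is named, and a barrier is counted from the minimum at the reactant end of the path. By bond order is meant the Wiberg bond order in the IAO basis, by charge the IAO charge.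

The bond to watch on the climb is C5-C6. At 6% of the stretch of the path in which the bonds change the electronic energy at B3LYP-D3(BJ)/def2-SVP in the gas phase is 8.1 kcal/mol above the minimum at the reactant end of the path, with C5-C6 at 1.67 Å (bond order 0.82).

Where does the transition state lie? The transition state lies at 59% of the stretch of the path in which the bonds change.

And the bond that breaks? C5-C6 is half changed at 53% of that stretch.

How high is the climb? The calculation offers a barrier in electronic energy above the minimum at the reactant end of the path at ωB97M-V/def2-TZVP//B3LYP-D3(BJ)/def2-SVP in the gas phase that comes to 24.5 kcal/mol. Beside it stands a barrier in electronic energy above the minimum at the reactant end of the path at B3LYP-D3(BJ)/def2-SVP in the gas phase that comes to 20.0 kcal/mol. The blind forecast of 27.0 kcal/mol for the barrier in electronic energy above the minimum at the reactant end of the path at B3LYP-D3(BJ)/def2-SVP in the gas phase lies 7.0 kcal/mol over the calculated value.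

On its place along the path, the blind forecast that the transition state would be central holds: judged by how far the bond change has come at the transition state, 59% (under 40% early, over 60% late), the transition state is central; the per cent of the stretch says where it lies on the way, which is another measure. The blind forecast that the path would run in one stage holds: along the path the bonds change in one stage.

I stay with C5-C6 for one more point. At 99% of the stretch of the path in which the bonds change the electronic energy at B3LYP-D3(BJ)/def2-SVP in the gas phase is 12.0 kcal/mol above the minimum at the reactant end of the path, with C5-C6 at 2.50 Å (bond order 0.09).

The point at 99% of that stretch is not the path's end: its energy stands 11.7 kcal/mol above the minimum at the product end of the path. The calculation gives a reaction energy of 0.3 kcal/mol in electronic energy between the minima at the two ends of the path at B3LYP-D3(BJ)/def2-SVP in the gas phase.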